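The question is which bonds change in this step of one molecule, what barrier it carries, and what that barrier says about a next step of its kind. As drawn, the step is `C[C:6]1=[N:7][C:8](N)=[C:9](C)C1>>C[C:6]12C[C:9]1(C)[C:8](N)=[N:7]2`: a methyl group sits on C6, a second methyl group on C9 and an amino group on C8. In this step a carbon-carbon bond forms, a carbon-nitrogen single bond becomes a double bond, a carbon-carbon double bond becomes a single bond and a carbon-nitrogen double bond becomes a single bond; the steps of its class, steps that start from one molecule, taken from a public data set and computed anew, all share this pattern of bonds between the same elements. For the class it counts which bonds change and which of them share an atom, nothing else in the molecule; no member has more than 10 non-hydrogen atoms. The reactant is a single five-membered ring of four carbons and one nitrogen, N7. Going round it, C6 is double-bonded to N7, N7 is singly bonded to C8, C8 is double-bonded to C9, and C9 and C6 are each joined to a methylene carbon that carries no label, the one ring atom bearing hydrogens. C6 and C9 stand one atom apart across that methylene carbon. C8 carries two nitrogens, the amino nitrogen and N7. C6-C9 forms across the ring. C8-C9 drops to a single bond, C8-N7 rises to a double bond and C6-N7 drops to a single bond. In the product two rings share the new C6-C9 bond: a three-membered ring of C6, C9 and the methylene carbon, and a four-membered ring of C6, C9, C8 and N7. C6 and C9 now have four single bonds each, and C8, with its amino group, holds the one double bond of the product, to N7. Electronic energies in the gas phase, barriers from the minimum at the reactant end of the path; both levels on geometries from B3LYP-D3(BJ)/def2-SVP. +0.5 kcal/mol: by so much this step's barrier moves from B3LYP/def2-SVP, 62.0 kcal/mol, to B3LYP-D3(BJ)/def2-SVP, 62.5 kcal/mol. Eight of ten of the 289 steps of its class computed alike show a move between -0.8 kcal/mol and +0.1 kcal/mol, with a median of -0.3 kcal/mol: this step lies over the upper end of that span. In the median the class hardly moves, by -0.3 kcal/mol: what matters is the allowance; take the barrier at B3LYP/def2-SVP of a next step computed alike and add the median of its class; the barrier at B3LYP-D3(BJ)/def2-SVP should lie within 0.5 kcal/mol of that: eight of ten or more of the counted steps lay inside. 0.5 kcal/mol is this step's miss with nothing added, 0.8 kcal/mol its miss with the median added (62.0 kcal/mol gives 61.7 kcal/mol, against 62.5 kcal/mol at B3LYP-D3(BJ)/def2-SVP); the second is outside the allowance; for this one step adding the median widens the miss. This step is itself among the 289 steps counted.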